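Groups first, straight off the drawing: `C[C@:1]1(c2cccnc2)[CH:7]=[CH:5][C:9]1=O` carries a methyl group and a pyridyl group on C1, and that pyridyl group is bonded through the ring carbon one atom removed from the carbon next to its nitrogen. The product side is `C/[C:1](c1cccnc1)=[CH:7]/[CH:5]=[C:9]=O`. As drawn, from left to right, this step is an electrocyclic ring opening of a cyclobutenone to a vinylketene.

Note to self, reactant: it's a cyclic ketone, and its carbocycle has four ring atoms, all carbon. C9 is the carbonyl carbon, bonded to C1 and C5. C7 and C5 each bear one hydrogen and are joined by the ring's carbon-carbon double bond, with C7 also bonded to C1. Product: an open chain running C1, C7, C5, C9. C1 is an alkene carbon bearing the methyl and pyridyl groups, C7 and C5 are the two hydrogen-bearing chain carbons, and C9 is the end carbon of the ketene unit, double-bonded to C5 and to oxygen, with no hydrogen on it.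

Bond bookkeeping: the one bond that breaks is C9-C1, and no pair of atoms gets a new bond between them. C7-C1 rises to a double bond. C9-C5 rises to a double bond. C5-C7 drops to a single bond.

The geometries come from B3LYP-D3(BJ)/def2-SVP and stay the same at both levels; a reaction energy is the difference between the minima at the two ends of the path; the energies are electronic, in the gas phase. At B3LYP-D3(BJ)/def2-SVP this step's reaction energy is -7.4 kcal/mol; at ωB97M-V/def2-TZVP it is -4.0 kcal/mol: a shift of +3.4 kcal/mol. Within the class, over 127 counted steps, shifts run from +1.9 kcal/mol to +5.0 kcal/mol in eight cases of ten, with a median of +3.3 kcal/mol; this step, one of those counted, lies inside that span. Given a further step of the class, the reaction energy at ωB97M-V/def2-TZVP is estimated as the one at B3LYP-D3(BJ)/def2-SVP plus 3.3 kcal/mol, give or take 1.7 kcal/mol, as far as that span reaches from the median; it is the shift's spread that the margin measures: how near either level comes to the true value is another matter. Applied to this step, the rule turns -7.4 kcal/mol into -4.1 kcal/mol (plus 3.3 kcal/mol); the value computed at ωB97M-V/def2-TZVP is -4.0 kcal/mol; the difference, 0.1 kcal/mol, is inside the margin.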